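How high is the barrier of the step `N[C:7](N)=[N:6][CH:8]=O>>N[CH:7](N)[N:6]=[C:8]=O`, how long are C7-H8 and C8-H8 at its transition state, and where on the path does that transition state lie?

On seeing the structures the forecaster pictured H8 bridging C7 and C8 in a ring of four atoms with N6. It reasoned that the electrons of the carbon-hydrogen bond and of the carbon-nitrogen double bond would reorganize at once. The forecaster argued that the geometry would bind the hydrogen weakly to both carbons at a sharp angle. It also thought that the orbital phases would deny the shift a smooth bonding continuity. The forecaster concluded that nothing in the molecule would relieve this cost. It expected the delocalization over C7 and its two amino groups to be destroyed as C7 became tetrahedral. It expected the carbonyl on C8 to give up its conjugation with N6 in favour of the cumulated isocyanate. The forecaster judged the formyl carbon-hydrogen bond to be a fairly strong bond to break. It reasoned that the two amino groups would leave C7 electron rich, which is probably mistaken, as a guanidine carbon stays electron poor despite their donation, and on that premise it expected the hydrogen to find no welcoming site there. The barrier, it concluded, would lie in the range of forbidden shifts of a hydrogen between two atoms joined through a third. Both carbon-hydrogen distances should stretch to comparable lengths, and the forecaster assumed that the forming C7-H8 would be slightly the longer of the two. It inferred that such a structure would sit near the middle of the path, a position it called central.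

The drawn structures fix what has to change. C8-H8 breaks and C7-H8 forms. C8-N6 rises to a double bond and C7-N6 drops to a single bond.

Unless something else is named, an energy here is an electronic energy at ωB97M-V/def2-TZVP on geometries from B3LYP-D3(BJ)/def2-SVP in the gas phase, and a barrier is counted from the minimum at the reactant end of the path. In the calculation, the path has a single stage. That stage carries a barrier of 55.6 kcal/mol in electronic energy above the minimum at the reactant end of the path at ωB97M-V/def2-TZVP//B3LYP-D3(BJ)/def2-SVP in the gas phase. The blind forecast of 78.0 kcal/mol for the barrier in electronic energy above the minimum at the reactant end of the path at ωB97M-V/def2-TZVP//B3LYP-D3(BJ)/def2-SVP in the gas phase lies 22.4 kcal/mol over the calculated value. Between the two ends of the step stands a reaction energy in electronic energy between the minima at the two ends of the path at ωB97M-V/def2-TZVP//B3LYP-D3(BJ)/def2-SVP in the gas phase that comes to 5.2 kcal/mol.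

Now the geometry of the moving hydrogen. The path opens with C8-H8 at 1.13 Å at the reactant end of the path. The optimised saddle point has C8-H8 at 1.55 Å at the transition state. The forecast of 1.38 Å for C8-H8 is 0.17 Å shorter than the calculated value. On the receiving carbon the same structure has C7-H8 at 1.54 Å. The forecast of 1.42 Å for C7-H8 is 0.12 Å shorter than the calculated value. C7-H8 at the transition state, 1.54 Å, and C8-H8, 1.55 Å, are about the same. The path ends with C7-H8 at 1.11 Å at the product end of the path.

Distances are one measure of the change, and the electrons give another. By bond order is meant the Wiberg bond order in the IAO basis, by charge the IAO charge, at B3LYP-D3(BJ)/def2-SVP. The two bonds to the moving hydrogen appear as C7-H8 with a bond order of 0.40 at the transition state and C8-H8 with a bond order of 0.33. The frame through the nitrogen has C8-N6 with a bond order of 1.56 and C7-N6 with a bond order of 1.01. The moving atom appears as H8 with a charge of 0.03 e at the reactant end of the path, beside H8 with a charge of -0.13 e at the transition state. The carbon that gives it up appears as C8 with a charge of 0.31 e at the reactant end of the path, beside C8 with a charge of 0.44 e at the transition state.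

How far have the two bonds to the hydrogen come? C7-H8 has covered 43% of the way to its product bond order. C8-H8 has covered 63% of the way to its product bond order. The two forming and breaking bonds have made 53% of their change in bond order on average. The pair shows a synchronicity of 0.81 at the transition state. On the position along the path, the blind forecast that the transition state would be central holds: the saddle point is central.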